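`C[C:6]([CH3:1])=[CH:3]/[C:4](C)=[N:5]/c1cccc(C#N)c1>>C[C:6](=[CH2:1])/[CH:3]=[C:4](/C)[NH:5]c1cccc(C#N)c1`

`CCC/[N:5]=[C:4](\C)[CH:3]=[C:6](C)[CH3:1]>>CCC[NH:5]/[C:4](C)=[CH:3]\[C:6](C)=[CH2:1]`

The two reactions drawn here belong to one class: read from left to right, each is a [1,5] sigmatropic shift of hydrogen from a methyl group, cis to the imine carbon and facing the lone pair of nitrogen, to the nitrogen of a 1-azadiene, giving a dienamine.

The single change between the two structures is the group on N5: a 3-cyanophenyl ring in the 3-cyanophenyl member, an unbranched propyl chain in the propyl member. All other atoms of the two molecules are drawn alike. Each reactant contains a chain of four heavy atoms, N5, C4, C3 and C6, with a carbon-nitrogen double bond at C4-N5 and a carbon-carbon double bond at C6-C3, joined by the single bond C3-C4. C4 carries one methyl group and C6 carries two; one of these two is C1, which holds the migrating hydrogen H1. In both reactions, the H1-N5 bond forms and the H1-C1 bond breaks. Along the chain, C1-C6 rises to a double bond, C3-C4 rises to a double bond, C6-C3 drops to a single bond, and C4-N5 drops to a single bond. The varied group sits directly on an atom that gains a bond: N5, the atom receiving H1. In the 3-cyanophenyl member, N5 is bonded to a ring carbon, and the cyano group stands meta to that carbon, further off from the reacting atoms. In the propyl member, N5 is bonded to the terminal carbon of the chain. Each product is a dienamine in which C1 is a methylene end, C4 and C6 each retain one methyl group, and N5 bears the former H1, C4 and the varied group.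

The geometries come from B3LYP-D3(BJ)/def2-SVP for both levels; no lower barrier is named where the two lie within 1.0 kcal/mol; for either member a barrier is the height above the reactant at its lowest located minimum; the barriers are given in electronic energy, in the gas phase. The 3-cyanophenyl member's barrier stands at 25.7 kcal/mol and the propyl member's at 24.2 kcal/mol at B3LYP/def2-SVP: the two lie 1.5 kcal/mol apart, and the propyl member has the lower barrier. At B3LYP-D3(BJ)/def2-SVP, the 3-cyanophenyl member has a barrier of 25.2 kcal/mol and the propyl member one of 23.6 kcal/mol; between the two lies a gap of 1.6 kcal/mol, the propyl member being the lower. Going from B3LYP/def2-SVP to B3LYP-D3(BJ)/def2-SVP, the barrier of the 3-cyanophenyl member moves by -0.5 kcal/mol, that of the propyl member by -0.6 kcal/mol; with its sign, as the propyl member's barrier less the 3-cyanophenyl member's, the gap reads -1.5 kcal/mol and then -1.6 kcal/mol: a move of 0.1 kcal/mol. Across 188 counted pairs of 146 reactions in this class, 0.6 kcal/mol is the median size of a barrier's move and 0.2 kcal/mol that of a gap's; eight of ten gaps move by 0.4 kcal/mol or less; where the gap is called at B3LYP/def2-SVP, in 112 pairs, the order holds at B3LYP-D3(BJ)/def2-SVP in 102, turns in none and is too close to call in 10; the class's count takes in this pair too. When a further pair of the class is taken up, take the gap at B3LYP/def2-SVP as the estimate of the gap at B3LYP-D3(BJ)/def2-SVP, usually to within 0.4 kcal/mol; against a gap's 0.2 kcal/mol, a barrier's own median move is 0.6 kcal/mol: twice as much or more; these numbers are on the change of level alone, not on how true either level is. This pair's own move of the gap, 0.1 kcal/mol, lies within the 0.4 kcal/mol that covers eight cases of ten; the pair's order holds: the propyl member has the lower barrier at B3LYP/def2-SVP and at B3LYP-D3(BJ)/def2-SVP.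

How often such an estimate holds was counted on some computed cases of the class; for further cases it may hold less often.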